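What happens in the step `CC(=O)[N-:3]/[N+:2](C)=[N:8]/C.C1COC([C:7]#[CH:9])O1>>CC(=O)[N:3]1[N:2](C)[N:8](C)[CH:9]=[C:7]1C1OCCO1`, and how high is its barrier?

Start with the nitrogen chain of `C/[N:8]=[N+:2](\C)[N-:3]C(C)=O`. N3 carries the acetyl group and a formal negative charge. Its neighbour N2 carries a methyl group and a formal positive charge. N2 is joined to N8 by a double bond, and N8 carries the second methyl group. The chain therefore has two ends, N3 and N8, and each end bears one substituent besides its bond to N2.

The partner `[CH:9]#[C:7]C1OCCO1` is a terminal alkyne. C9 is its terminal carbon and bears a hydrogen. C7 is joined to C9 by the triple bond and bears the dioxolane ring, through the ring carbon that stands between the two oxygens.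

The drawn reaction is a cycloaddition of the three-atom chain to the two alkyne carbons, and the labels pair the ends: N8 meets C9, and N3 meets C7. N8-C9 forms and N3-C7 forms in the same step. That makes two new bonds, and no bond breaks outright. N8-N2 drops to a single bond, and C9-C7 drops to a double bond.

The product `CC(=O)N1C(C2OCCO2)=CN(C)N1C` has a five-membered ring of three nitrogens and two carbons. Each of those nitrogens has three single bonds, and the formal charges are gone. The acetyl group ends up on the ring nitrogen beside the carbon that bears the dioxolane ring, and the ring carbon that keeps its hydrogen stands beside a nitrogen with a methyl group.

How high is the barrier to this ring closure?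

Energies are electronic, at B3LYP-D3(BJ)/def2-SVP; the barrier is counted from the complex of the two partners; each number in a solvent rests on single points at the gas-phase geometries and is set against the gas phase; 0.5 kcal/mol or less counts as about the same.

The calculation finds a barrier of 16.3 kcal/mol in the gas phase for this step.

For acetonitrile, the conductor-like model raises the barrier by 0.9 kcal/mol; SMD raises it by 0.6 kcal/mol.

For toluene, the conductor-like model raises the barrier by 0.6 kcal/mol; SMD leaves it unchanged to the tenth of a kcal/mol: the second counts as about the same as in the gas phase.

Acetonitrile and toluene leave the barrier about where the other does, 0.3 kcal/mol apart, both in the conductor-like model.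

The acetyl group on N3 and the dioxolane ring on C7 are carried through the step with their own bonds intact.

Charges are IAO charges.

The labelled atoms are N3, N2 and N8 of the nitrogen chain and C7 and C9 of the alkyne: N8-C9 and N3-C7 form at them, N8-N2 drops to a single bond and C9-C7 drops to a double bond.

Signs aside, the labelled atoms bear 0.25 e less charge at the transition state than at the reactant end of the path.

In every 100 steps computed alike whose labelled atoms bear over 0.10 e less charge, signs aside, at the transition state, acetonitrile in the conductor-like model lowers the barrier in 31, raises it in 34 and leaves it about the same in 35: this step belongs to the 34 with the higher barrier; in SMD acetonitrile raises this step's barrier.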